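The forecaster's first thought went to the acetyl group. Let us put on the board what it saw: `COC(OC)/[CH:8]=[S+:6]/[O-:3].CC(=O)[C:5]#[CH:2]>>COC(OC)[C@@H:8]1[S:6][O:3][CH:2]=[C:5]1C(C)=O`. As drawn, from left to right, this step is a 1,3-dipolar cycloaddition of a sulfine (a thiocarbonyl oxide) to an alkyne. Partner A is `COC(/[CH:8]=[S+:6]/[O-:3])OC`, which bears O3, S6 and C8, and partner B is `[CH:2]#[C:5]C(C)=O`, which bears C2 and C5. Let us read the drawing slowly. In partner A, C8 carries a hydrogen and the dimethoxymethyl group and is doubly bonded to S6, and S6 carries O3. In partner B, a triple bond joins C5 to C2, C5 carries the acetyl group and C2 carries a hydrogen. The new bonds are C8-C5 and O3-C2, and they close a five-membered ring of C8, S6, O3, C2 and C5. In the product, C8-S6 drops to a single bond, and C5-C2 stands as a double bond.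

The forecaster reasoned that the acetyl group would draw electron density out of the triple bond and that C2 would become the electrophilic end. It reasoned that attack at C2 would place negative charge on the carbon next to the carbonyl. It thought that O3 would be the charged, nucleophilic terminus of partner A, and it expected the shorter of the two contacts at O3-C2. The forecaster expected C8-C5 to join two substituted atoms with a weaker electronic drive at C5, and it expected that contact to stay noticeably longer. The forecaster guessed one length for each contact.

Then came the height of the climb. The forecaster expected a cost for bending the linear triple bond, and it expected a further cost for bringing two molecules together. It thought that a reactive dipole and an activated triple bond would ease the electronic part, but it thought that the contact at C8-C5 and a mismatch in regiochemistry would add to the climb. The forecaster guessed one figure for the free energy barrier. The forecaster pictured both new bonds still clearly longer than in the product and the ring largely organized, and it concluded that the transition state would sit in the central region.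

Now we go to the calculation, and we take the saddle point contact by contact. Let us start with the carbon-carbon contact. The optimised structure has C8-C5 at 2.37 Å at the transition state. The forecast of 2.35 Å for C8-C5 is 0.02 Å shorter than the calculated value and counts as a hit. On the board beside it goes C8-C5 at 1.52 Å at the product end of the path. Over to the oxygen end of the ring. Here the calculation has O3-C2 at 1.95 Å at the transition state. The forecast of 2.05 Å for O3-C2 is 0.10 Å longer than the calculated value and counts as a hit. On the board beside it goes O3-C2 at 1.33 Å at the product end of the path.

Let us step back for a moment to the two separated molecules and their frontier orbitals. Partner A brings the HOMO of partner A at -6.9 eV at B3LYP-D3(BJ)/def2-SVP and the LUMO of partner A at -2.2 eV at B3LYP-D3(BJ)/def2-SVP. Partner B brings the HOMO of partner B at -7.4 eV at B3LYP-D3(BJ)/def2-SVP and the LUMO of partner B at -1.8 eV at B3LYP-D3(BJ)/def2-SVP. What do the two crossed pairings look like? The gap from the HOMO of partner A to the LUMO of partner B at B3LYP-D3(BJ)/def2-SVP, 5.1 eV, and the gap from the HOMO of partner B to the LUMO of partner A at B3LYP-D3(BJ)/def2-SVP, 5.2 eV, are about the same.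

Now the energy scale goes up on the board. For the energies, unless something else is named, an energy here is a free energy (harmonic, 1 atm) at ωB97M-V/def2-TZVP on geometries from B3LYP-D3(BJ)/def2-SVP in the gas phase, and a barrier is counted from the separated molecules. We mark the two ends of the step. Between the two sides stands a -43.2 kcal/mol reaction energy in free energy (harmonic, 1 atm) between the separate, relaxed molecules of the two sides at ωB97M-V/def2-TZVP//B3LYP-D3(BJ)/def2-SVP in the gas phase. The climb to the saddle point is the number we have been waiting for. The calculation gives a barrier of 30.2 kcal/mol in free energy (harmonic, 1 atm) above the separated molecules at ωB97M-V/def2-TZVP//B3LYP-D3(BJ)/def2-SVP in the gas phase. The blind forecast of 26.0 kcal/mol for the barrier in free energy (harmonic, 1 atm) above the separated molecules at ωB97M-V/def2-TZVP//B3LYP-D3(BJ)/def2-SVP in the gas phase lies 4.2 kcal/mol under the calculated value.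

What does the saddle point look like, then? We need a yardstick for that. The charges are IAO charges and the bond orders are of Wiberg's kind, in the IAO basis, at B3LYP-D3(BJ)/def2-SVP. At the saddle point the two new contacts show C8-C5 with a bond order of 0.26 at the transition state and O3-C2 with a bond order of 0.40. The bonds of the old frame show C8-S6 with a bond order of 1.41, C5-C2 with a bond order of 2.40 and S6-O3 with a bond order of 1.12. Let us turn the new contacts into progress. C8-C5 stands at 26% of its change in bond order, and O3-C2 stands at 34% of its change in bond order. The two forming bonds have made 30% of their change in bond order on average. The pair as a whole comes out with a synchronicity of 0.87 at the transition state. We also ask what has happened to the charge on each molecule. Partner A has given up 0.06 e of charge at the transition state, and partner B has taken up 0.06 e of charge at the transition state. The blind forecast that the transition state would be central does not hold: this is an early transition state.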